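Let us begin with what sits around the reacting atoms in `CO[C:7]([CH2:8][C@H:5](C(F)(F)F)[CH:2]=[CH2:6])=[CH2:1]`. C5 bears the trifluoromethyl group and a hydrogen, and it is bonded to C8 and to C2. C7 bears the methoxy group and is bonded to C8. The two double bonds on the board are C7-C1 and C6-C2, and they are joined through C8 and C5. That leaves the two methylene ends, C1 and C6, free to reach each other.

The step as drawn is `CO[C:7]([CH2:8][C@H:5](C(F)(F)F)[CH:2]=[CH2:6])=[CH2:1]>>CO[C:7](=[CH2:8])[CH2:1][CH2:6]/[CH:2]=[CH:5]/C(F)(F)F`. We read it atom by atom. C6-C1 forms and C5-C8 breaks. C2-C5 rises to a double bond and C8-C7 rises to a double bond, while C6-C2 drops to a single bond and C7-C1 drops to a single bond. At the transition state the reacting atoms form a ring of six atoms.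

All four paths make and break these same bonds. The fork lies elsewhere: in the shape of that ring, chair or boat, and in the alkene that comes out, the E-alkene `C=C(CC/C=C/C(F)(F)F)OC` or the Z-alkene `C=C(CC/C=C\C(F)(F)F)OC`. We therefore carry four names: the chair E-alkene path, the chair Z-alkene path, the boat E-alkene path and the boat Z-alkene path.

What would one expect from the structures alone? The forecaster reasoned that a boat would hold the two allyl fragments eclipsed and face to face, with repulsion between C7 and C2. The forecaster expected that both chair paths would lie below both boat paths. The forecaster thought that the trifluoromethyl group would sit pseudo-equatorial in the chair leading to the E-alkene and pseudo-axial in the chair leading to the Z-alkene. The pseudo-axial group should meet the forming C6-C1 end of the array and raise the chair Z-alkene path above the chair E-alkene path. The forecaster argued that the boat would sort itself the same way, with the group turned inward on the way to the Z-alkene. The forecaster judged that the gap between chair and boat should exceed the gap between the two placements, leaving the chair Z-alkene path below the boat E-alkene path.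

The setting, unless another is named: electronic energy, ωB97M-V/def2-TZVP//B3LYP-D3(BJ)/def2-SVP, the gas phase, with a barrier measured from the reactant at its lowest located minimum. As for the four barriers, the blind forecast that the barriers would rise in the order the chair E-alkene path, the chair Z-alkene path, the boat E-alkene path and the boat Z-alkene path holds: in rising order of the barrier in electronic energy above the reactant at its lowest located minimum at ωB97M-V/def2-TZVP//B3LYP-D3(BJ)/def2-SVP in the gas phase: the chair E-alkene path, 41.1 kcal/mol; the chair Z-alkene path, 43.5 kcal/mol; the boat E-alkene path, 46.5 kcal/mol; the boat Z-alkene path, 48.2 kcal/mol.

We take the two chair paths as a pair. The chair E-alkene path is favoured over the chair Z-alkene path, of the paths computed, and the barrier in electronic energy above the reactant at its lowest located minimum at ωB97M-V/def2-TZVP//B3LYP-D3(BJ)/def2-SVP in the gas phase of the chair Z-alkene path lies 2.4 kcal/mol above that of the chair E-alkene path. Now we set the chair E-alkene path beside each boat in turn. For the boat leading to the E-alkene, the barrier in electronic energy above the reactant at its lowest located minimum at ωB97M-V/def2-TZVP//B3LYP-D3(BJ)/def2-SVP in the gas phase of the boat E-alkene path lies 5.4 kcal/mol above that of the chair E-alkene path. For the boat leading to the Z-alkene, the barrier in electronic energy above the reactant at its lowest located minimum at ωB97M-V/def2-TZVP//B3LYP-D3(BJ)/def2-SVP in the gas phase of the boat Z-alkene path lies 7.1 kcal/mol above that of the chair E-alkene path.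

We want the bond orders next, and the bond orders are of Wiberg's kind, in the IAO basis, at B3LYP-D3(BJ)/def2-SVP. How far have the bonds come at each saddle point? The transition state is central in all four paths. We take the new bond, C6-C1, and line up the four paths: in rising order of the share of its change in bond order that C6-C1 has made at the transition state: the boat E-alkene path, 41%; the boat Z-alkene path, 48%, and the chair E-alkene path, 48%, and the chair Z-alkene path, 52%, about the same. Then we turn to the bond that breaks, C5-C8. On the chair side, C5-C8 has made 48% of its change in bond order at the transition state of the chair E-alkene path, and C5-C8 has made 45% of its change in bond order at the transition state of the chair Z-alkene path. On the boat side, C5-C8 has made 53% of its change in bond order at the transition state of the boat E-alkene path, and C5-C8 has made 59% of its change in bond order at the transition state of the boat Z-alkene path. How evenly do the two bonds move at the saddle point? In rising order of the synchronicity at the transition state: the boat E-alkene path, 0.87, and the boat Z-alkene path, 0.90, and the chair Z-alkene path, 0.92, about the same; the chair E-alkene path, 0.99.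

Does the share of change in C5-C8 go along with the barrier here?

Among the four paths, in every pair that differs in both, the lower barrier in electronic energy above the reactant at its lowest located minimum at ωB97M-V/def2-TZVP//B3LYP-D3(BJ)/def2-SVP in the gas phase goes with the smaller share of its change in bond order that C5-C8 has made at the transition state; in two further pairs the barrier differs though that share does not.

Now the reaction energies. In rising order of the reaction energy in electronic energy between the reactant and the product, each at its lowest located minimum at ωB97M-V/def2-TZVP//B3LYP-D3(BJ)/def2-SVP in the gas phase: the boat E-alkene path, 0.6 kcal/mol, and the chair E-alkene path, 0.6 kcal/mol, about the same; the chair Z-alkene path, 3.0 kcal/mol, and the boat Z-alkene path, 3.2 kcal/mol, about the same.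

Does the reaction energy go along with the barrier here?

Among the four paths, in three of the four pairs that differ in both, the lower barrier in electronic energy above the reactant at its lowest located minimum at ωB97M-V/def2-TZVP//B3LYP-D3(BJ)/def2-SVP in the gas phase goes with the lower reaction energy between the reactant and the product, each at its lowest located minimum, in the other one with the higher; in two further pairs the barrier differs though the reaction energy does not.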